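The drawing says a lot before any calculation. The reactant `[CH2:6]=[CH:9]C(=[OH+])[C:4](=[CH2:8])C(F)F` is a protonated ketone, with the hydroxyl-bearing carbon at its centre. On one side of that carbon stands a vinyl group, with C9 attached to the centre and C6 as its methylene end. On the other side stands C4, which carries a difluoromethyl group and ends in the methylene C8. The reacting atoms are those two methylene ends, and the difluoromethyl group sits on the carbon right next to C8. C6-C8 is the new bond. C6-C9 drops to a single bond, and C4-C8 and the carbon-oxygen bond drop to single bonds as well, while the bond from the hydroxyl-bearing carbon to C4 rises to a double bond. Counting round the product `OC1=[C:4](C(F)F)[CH2:8][CH2:6][CH+:9]1` gives a five-membered ring of the hydroxyl-bearing carbon, C4, C8, C6 and C9, with the formal positive charge drawn on C9.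

The forecaster reasoned that the open cation would spread its charge over the five-carbon chain. It expected the closure to trade a double bond for a new single bond, and that trade should run downhill. The forecaster reasoned that the difluoromethyl group would hurt both sides by a comparable amount. The chain should have to curl into a U shape before closing, and that turn should cost energy. The group on C4 should add to that cost. The closure itself was expected to have a low intrinsic barrier, and the cost of curling was expected to come on top.

How high is the climb? Barriers are counted from the reactant at its lowest located minimum; unless something else is named they are given in electronic energy, in the gas phase, at ωB97M-V/def2-TZVP//B3LYP-D3(BJ)/def2-SVP. For this closure the calculation arrives at a barrier in electronic energy above the reactant at its lowest located minimum at ωB97M-V/def2-TZVP//B3LYP-D3(BJ)/def2-SVP in the gas phase that comes to 20.0 kcal/mol. The blind forecast of 17.0 kcal/mol for the barrier in electronic energy above the reactant at its lowest located minimum at ωB97M-V/def2-TZVP//B3LYP-D3(BJ)/def2-SVP in the gas phase came out 3.0 kcal/mol too low.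

A practical chemist then asks what the corrections do, one at a time. Zero-point energy comes in with a barrier in electronic energy with zero-point energy above the reactant at its lowest located minimum at ωB97M-V/def2-TZVP//B3LYP-D3(BJ)/def2-SVP in the gas phase that comes to 19.2 kcal/mol. Going from electronic energy to electronic energy with zero-point energy at B3LYP-D3(BJ)/def2-SVP in the gas phase moves the barrier, counted from the reactant at its lowest located minimum, by 0.8 kcal/mol, which counts as about the same. The next kind is enthalpy, with a barrier in enthalpy above the reactant at its lowest located minimum at ωB97M-V/def2-TZVP//B3LYP-D3(BJ)/def2-SVP in the gas phase that comes to 18.7 kcal/mol. Going from electronic energy to enthalpy at B3LYP-D3(BJ)/def2-SVP in the gas phase lowers the barrier, counted from the reactant at its lowest located minimum, by 1.3 kcal/mol.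

The harmonic treatment of the vibrations gives a barrier in free energy (harmonic, 1 atm) above the reactant at its lowest located minimum at ωB97M-V/def2-TZVP//B3LYP-D3(BJ)/def2-SVP in the gas phase that comes to 19.8 kcal/mol. Going from electronic energy to free energy (harmonic, 1 atm) at B3LYP-D3(BJ)/def2-SVP in the gas phase moves the barrier, counted from the reactant at its lowest located minimum, by 0.2 kcal/mol, which counts as about the same. The free energy of activation is the gap in free energy between the saddle point and the reactant, the quantity a rate estimate starts from. Treating the low modes after Grimme gives a barrier in free energy (low modes after Grimme, 1 atm) above the reactant at its lowest located minimum at ωB97M-V/def2-TZVP//B3LYP-D3(BJ)/def2-SVP in the gas phase that comes to 19.8 kcal/mol. The standard state comes next, with a barrier in free energy (low modes after Grimme, 1 M) above the reactant at its lowest located minimum at ωB97M-V/def2-TZVP//B3LYP-D3(BJ)/def2-SVP in the gas phase that comes to 19.8 kcal/mol.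

Turning to the two ends of the step, the calculation has a reaction energy in electronic energy between the separate, relaxed molecules of the two sides at ωB97M-V/def2-TZVP//B3LYP-D3(BJ)/def2-SVP in the gas phase that comes to -3.9 kcal/mol. The blind forecast of -12.0 kcal/mol for the reaction energy in electronic energy between the separate, relaxed molecules of the two sides at ωB97M-V/def2-TZVP//B3LYP-D3(BJ)/def2-SVP in the gas phase came out 8.1 kcal/mol too low.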